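`C[C:1](C)=[CH:7]F.C1CC1[C:4](=[O:2])[O:6][OH:8]`

Three bonds have to be made, C1-O8, C7-O8 and H8-O2, and two have to be broken, O8-H8 and O8-O6, in `C[C:1](C)=[CH:7]F.C1CC1[C:4](=[O:2])[O:6][OH:8]>>C[C:1]1(C)[C@H:7](F)[O:8]1.C1CC1[C:4]([OH:2])=[O:6]`. As drawn, from left to right, this step is an epoxidation of an alkene by a peracid (the Prilezhaev reaction). In `C[C:1](C)=[CH:7]F`, C1 carries two methyl groups, C7 carries the fluorine and one hydrogen, and a double bond joins the two carbons. In `[O:2]=[C:4]([O:6][OH:8])C1CC1`, C4 carries the cyclopropane ring, a double bond to O2 and a single bond to O6; O6 is bonded to O8, and O8 bears H8. Atom O8 stands in four of the five bonds named above: it leaves O6 and H8 and ends up bonded to both C1 and C7. H8 stands in two of them and passes from O8 to O2. C1-C7 drops to a single bond. The product `C[C:1]1(C)[O:8][C@H:7]1F` holds a three-membered ring of two carbons and one oxygen. On the other side, C4-O2 drops to a single bond and O6-C4 rises to a double bond, which gives `[O:6]=[C:4]([OH:2])C1CC1`, with the former H8 on O2. Two things stay open from the drawing alone: where along the path the highest point lies, and whether these bonds change together or one after the other.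

The level is B3LYP-D3(BJ)/def2-SVP in the gas phase, the energies are given in electronic energy and a barrier is counted from the complex of the two partners, unless something else is named. By bond order is meant the Wiberg bond order in the IAO basis. The path runs in one stage. Where does the transition state lie? The transition state is reached at 38% of the stretch of the path in which the bonds change. How high does it stand? The calculation gives a 17.0 kcal/mol barrier at B3LYP-D3(BJ)/def2-SVP in the gas phase, in electronic energy, above the complex of the two partners. Beside it stands a 27.1 kcal/mol barrier at ωB97M-V/def2-TZVP//B3LYP-D3(BJ)/def2-SVP in the gas phase, in electronic energy, above the complex of the two partners. How far have the forming and breaking bonds come at this point? At the transition state the several forming and breaking bonds stand, on average, at 27% of their change in bond order; under 40% counts as early and over 60% as late, so it is early; the per cent of the stretch measures something else, the place on the way. Which of the two bonds to be broken at O8 has come further there? At the transition state, O8-O6 is further along than O8-H8. How do C1-O8 and C7-O8 compare at the transition state? At the transition state, C7-O8 and C1-O8 are about equally far along.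

The bonds around O8 and H8 are the ones to look at along the path: at 51% of the stretch of the path in which the bonds change, the electronic energy at B3LYP-D3(BJ)/def2-SVP in the gas phase is 15.3 kcal/mol above the complex of the two partners, with C1-O8 at 2.05 Å (bond order 0.35), C7-O8 at 1.88 Å (0.46), H8-O2 at 1.57 Å (0.19), O8-H8 at 1.04 Å (0.67), O8-O6 at 1.96 Å (0.35). Do the bonds change together or one after the other? Along the path O8-H8 lags behind O8-O6, and along the path C7-O8 changes before H8-O2. Along the path H8-O2 and O8-H8 change together. At what place does O8-O6 reach half of its change, and at what place H8-O2? O8-O6 reaches half of its change at 40% of the stretch of the path in which the bonds change, and H8-O2 reaches half of its change at 78% of that stretch. Attention then goes to H8 and O2: at 99% of the stretch of the path in which the bonds change, the electronic energy at B3LYP-D3(BJ)/def2-SVP in the gas phase is 35.5 kcal/mol below the complex of the two partners, with C1-O8 at 1.69 Å (bond order 0.75), C7-O8 at 1.44 Å (0.95), H8-O2 at 1.00 Å (0.71), O8-H8 at 1.62 Å (0.15), O8-O6 at 2.33 Å (0.02). The path goes on beyond the point at 99% of that stretch: the energy there is still 25.4 kcal/mol above the minimum at the product end of the path. The step has a -60.9 kcal/mol reaction energy at B3LYP-D3(BJ)/def2-SVP in the gas phase, in electronic energy, between the minima at the two ends of the path.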